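The first thought on seeing `CC(=O)OCC[c:6]1[n:4][n:2][n:7](C)[n:1]1>>CC(=O)OCC[C:6]#[N+:1][N-:7]C.[N:4]#[N:2]` goes to the five-membered ring. As drawn, from left to right, this step is a loss of dinitrogen from a 2,5-disubstituted tetrazole to a nitrile imine. The ring holds C6, N1, N7, N2 and N4 in that order, with the methyl group on N7 and a two-carbon chain leading to the ester group on C6. As drawn, C6-N4 and N7-N2 break. N4 and N2 leave as dinitrogen, while C6, N1 and N7 stay joined in the nitrile imine, which keeps the methyl group and the chain.

The forecaster reasoned that the cost would lie in giving up the stabilization of the ring and in generating a high-energy dipole. It reasoned that breaking up the ring would need vigorous heating, and it judged the barrier from that demand. The forecaster argued that the two bonds should not break in step. It mistook C6-N4 for the weaker partner, though an N-N bond is generally weaker than a comparable C-N bond, and judged that C6-N4 would have no developing triple-bond character to hold on to. The forecaster expected that bond to lengthen first and furthest. It reasoned that N7-N2 would lag because N2 and N4 would already be drawing together into a triple bond. It thought that N7 would keep some attraction to N2 until late. The forecaster concluded that the transition state would be central, because both bonds would be past their midpoint while the N2-N4 distance would not yet be that of free dinitrogen and the nitrile imine would not yet be linear.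

For the energies of this step, the level is ωB97X-D/def2-TZVP//B3LYP-D3(BJ)/def2-SVP in the gas phase and the energies are given in electronic energy, unless something else is named; a barrier is counted from the minimum at the reactant end of the path. The overall change carries a 25.8 kcal/mol reaction energy in electronic energy between the minima at the two ends of the path at ωB97X-D/def2-TZVP//B3LYP-D3(BJ)/def2-SVP in the gas phase. The climb to the saddle point comes out as a barrier of 53.5 kcal/mol in electronic energy above the minimum at the reactant end of the path at ωB97X-D/def2-TZVP//B3LYP-D3(BJ)/def2-SVP in the gas phase. The blind forecast of 41.0 kcal/mol for the barrier in electronic energy above the minimum at the reactant end of the path at ωB97X-D/def2-TZVP//B3LYP-D3(BJ)/def2-SVP in the gas phase came out 12.5 kcal/mol too low. The structure at the top of the climb has a single imaginary frequency of 443i cm-1.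

The ring enters the path with C6-N4 measuring 1.36 Å at the reactant end of the path, and the saddle point has C6-N4 measuring 1.78 Å at the transition state. The forecast of 2.10 Å for C6-N4 came out 0.32 Å too long. For the other breaking bond, the path begins with N7-N2 measuring 1.32 Å at the reactant end of the path and then comes to N7-N2 measuring 2.16 Å at the transition state. The forecast of 1.85 Å for N7-N2 came out 0.31 Å too short.

How far have the bonds come at that point? Charges are IAO charges and bond orders are Wiberg bond orders in the IAO basis, at B3LYP-D3(BJ)/def2-SVP. The two breaking bonds show a C6-N4 bond order of 0.54 at the transition state and an N7-N2 bond order of 0.33. Beside them stand a C6-N1 bond order of 1.84 and an N2-N4 bond order of 2.50. Atom N7 carries a charge of 0.15 e on N7 at the reactant end of the path and then a charge of -0.18 e on N7 at the transition state. Atom N4 carries a charge of -0.23 e on N4 at the reactant end of the path and then a charge of -0.05 e on N4 at the transition state. Along the path the bonds change in one stage, with a synchronicity of 0.89 at the transition state. C6-N4 has covered 60% of the way to its product bond order at the transition state, and N7-N2 has covered 75% of the way to its product bond order. The forecast that C6-N4 would lead and N7-N2 would lag does not hold. On average the two breaking bonds stand at 67% of their change in bond order. Regarding the place of the saddle point on the path, the blind forecast that the transition state would be central does not hold: the saddle point is late.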